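What can I read off these two molecules, and which bonds change between them?

Take the drawing: `C[N:6]=[N+:2]=[N-:1].Fc1ccccc1[C:5]#[CH:7]>>C[n:6]1[n:2][n:1][cH:7][c:5]1-c1ccccc1F`. In methyl azide, a methyl group sits on N6, N2 in the middle of the nitrogen chain carries a formal plus charge, and N1 at the end of the chain carries a formal minus charge and no substituent. The other molecule is a terminal alkyne: C7 carries a hydrogen, and C5 carries a benzene ring with a fluorine on the ring carbon next to the point of attachment.

The step drawn here, read from left to right, is a 1,3-dipolar cycloaddition of an azide to an alkyne.

Two bonds form, N6-C5 and N1-C7. The three nitrogens and the two alkyne carbons make up a five-membered ring in the product, where the methyl group and the fluorophenyl group stand on the neighbouring ring atoms N6 and C5. C5-C7, a triple bond in the alkyne, is drawn as a ring bond in the product. N6-N2 and N2-N1, drawn double in the azide, are ring bonds there as well. The product is drawn with no formal charges.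

Nothing was optimised in a solvent model: the gas-phase geometries are kept, and the energy in such a model is computed on them as they are; every barrier is taken from the separated molecules; the barriers told here are electronic energies, all at B3LYP-D3(BJ)/def2-SVP. For this step the calculation gives a barrier of 15.1 kcal/mol in a conductor-like polarizable continuum model of acetonitrile and of 13.9 kcal/mol in the SMD (solvation model based on density) continuum model of acetonitrile: the change of model shifts the barrier by -1.2 kcal/mol. With 465 steps of this class counted, a median shift of -1.1 kcal/mol is found, and a span of -1.3 kcal/mol to -0.8 kcal/mol for eight of ten; this step is one of the counted; it lies within that span. For a further step that belongs to this class, its barrier in the conductor-like model of acetonitrile less 1.1 kcal/mol stands for the one in the SMD model of acetonitrile; the margin that goes with the estimate is 0.3 kcal/mol, the farthest that the span runs from its median; the margin tells how well the one model's barrier can stand in for the other's, nothing on either model's accuracy. On the present step 15.1 kcal/mol less 1.1 kcal/mol comes out at 14.0 kcal/mol; the calculation in the SMD model of acetonitrile gives 13.9 kcal/mol, a distance of 0.1 kcal/mol, inside the margin; the barrier in the conductor-like model of acetonitrile, left as it is, lies 1.2 kcal/mol from the value computed in the SMD model of acetonitrile.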